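Exam question: in the step `C(c1cc(OC)c(c([c:7]1)OC[CH:9]=[CH2:8])OC)c1c(C(OC)=O)[nH]c2ccc(OC)cc12>>COc1c2OC[CH:9][CH2:8][c:7]2c(Cc2c3c([nH]c2C(=O)OC)ccc(OC)c3)cc1OC`, which bonds change, what does the transition state look like, how high is the barrier and where does the step finish?

C8-C7 is the one bond that forms as drawn, no bond breaks, and C8-C9 becomes a single bond. What happens here is an attack of an aryl radical on an allyl group that makes a six-membered ring. C7 is the radical centre: a ring carbon that bears no hydrogen and no substituent. Its two ring neighbours carry the allyloxy oxygen on one side and the methylene bridge to the indole on the other. C8 is the terminal methylene of the allyl group and C9 its inner carbon, which is bonded to the oxygen-bearing methylene. In the product, C9 bears one hydrogen and the unpaired electron, and C8 is a methylene between C7 and C9. The ester group stands on the indole, next to the ring nitrogen, and the two methoxy groups of the aryl ring stand on carbons that are not bonded to C7.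

How far apart are C8 and C7 in the transition state, and how does C8-C9 compare there with the two drawn structures? The forming bond shows C8-C7 measuring 2.33 Å at the transition state, against a C8-C7 distance of 1.51 Å at the path's end. The computed structures give C8-C9 at 1.32 Å at the path's reactant end, a C8-C9 distance of 1.35 Å at the transition state and a C8-C9 distance of 1.48 Å at the path's product end.

How high does the barrier lie? For the energies, the zero is the starting minimum, in gas-phase free energy (298 K, 1 atm, Grimme's treatment of low modes). A neural network potential named OrbMol v2 yielded both energies and geometries. The computation gives a barrier that comes to 6.0 kcal/mol. The step carries a -39.3 kcal/mol reaction energy from start to end of the path. One starting conformer lies behind the barrier. The potential aims to copy ωB97M-V/def2-TZVPD.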